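Which groups sit on or next to the reacting atoms? The drawn reaction holds the answer: `Nc1oc[cH:1][n:9]1>>Nc1[o+]c[c-:1][nH:9]1`.

Sorted by what happens to the bonds, this step stands with steps that start from one molecule, from two public data sets, recomputed at one level, in which likewise a hydrogen-nitrogen bond forms and a carbon-hydrogen bond breaks. For the class it counts which bonds change and which of them share an atom, nothing else in the molecule; no member has more than 9 non-hydrogen atoms.

What is the reactant? The structure `Nc1ncco1` is an oxazole with an amino group: a five-membered ring of three carbons, one nitrogen and one oxygen, with the amino group on the carbon between the nitrogen and the oxygen. It carries no formal charge.

What surrounds the reacting atoms? C1 and N9 are ring neighbours. C1 bears H1, and its other ring neighbour is a carbon with one hydrogen. N9 bears no hydrogen, and its other ring neighbour is the carbon with the amino group, which stands two bonds from C1. The ring oxygen is bonded to neither C1 nor N9; its two neighbours are the carbon with one hydrogen and the carbon with the amino group.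

Which bonds change? C1-H1 breaks and N9-H1 forms, at two atoms that share a ring bond.

What is new in the product? In `Nc1[nH:9][c-:1]c[o+]1`, N9 bears the former H1, C1 bears no hydrogen and has a formal negative charge, and the ring oxygen has a formal positive charge.

The two barriers are taken from the minimum at the reactant end of the path; one level serves throughout, B3LYP-D3(BJ)/def2-SVP, for geometries and harmonic frequencies too; free energies are for an ideal gas at 1 atm, 298.15 K; in this class one molecule passes through the saddle point. To the electronic barrier are added the changes in zero-point energy and thermal enthalpy and the entropy term, which is minus the temperature times the change in entropy. -4.7 kcal/mol: that is the correction of this step, whose barrier is 88.5 kcal/mol in electronic energy and 83.8 kcal/mol in free energy. Taken alone the entropy term amounts to -0.3 kcal/mol; with one molecule, translation is kept and rotation nearly so, and what changes is vibration. Among 197 steps of this class the correction runs from -4.4 kcal/mol to -3.0 kcal/mol in four cases of five, with -3.7 kcal/mol as its median; the step told here lies under that range. A margin of 0.7 kcal/mol around the electronic barrier less 3.7 kcal/mol took in at least four in five of these steps: keep it for a further step. Checked on this step itself: 84.8 kcal/mol from the rule, 83.8 kcal/mol from the calculation, a distance of 1.0 kcal/mol, outside the margin.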